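Bonds to make and break here, by the labels in `O=C(C(F)(F)F)[C@H:1]([CH3:7])[O:6][CH:2]=[O:9]>>O=C(C(F)(F)F)[CH:1]=[CH2:7].[O:6]=[CH:2][OH:9]`. The step drawn here, read from left to right, is an ester pyrolysis (syn elimination of an acid from a carboxylic or carbonic ester).

Two bonds break: H7-C7 and C1-O6. One bond forms: H7-O9, between a methyl hydrogen and the carbonyl oxygen of the formate. Three other bonds stay in place and change order, and those come with the products below.

Now what carries these atoms. The starting molecule, `[CH3:7][C@H:1]([O:6][CH:2]=[O:9])C(=O)C(F)(F)F`, is a formate ester. Its ester oxygen O6 links C1 to the formyl carbon C2, and C2 bears its own hydrogen and the carbonyl oxygen O9. That hydrogen on C2 takes no part in the bond changes as drawn. C1 is a stereocentre as drawn, with four different things on it: O6, one hydrogen, the methyl carbon C7, and a trifluoroacetyl group joined through its ketone carbon. C7 is a plain methyl group, and H7 is one of its three hydrogens. The trifluoromethyl group and the ketone carbonyl are the same on both sides of the arrow, and neither holds a reacting atom.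

At the saddle point the reacting atoms C1, O6, C2, O9, H7 and C7 form a ring of six atoms, and the ketone carbonyl lies s-cis to the forming C7-C1 double bond.

One molecule goes in and two come out. In `[CH2:7]=[CH:1]C(=O)C(F)(F)F`, a vinyl ketone, C7-C1 rises to a double bond, which leaves C7 as a methylene end and C1 with one hydrogen and the trifluoroacetyl group, and no longer a stereocentre. In `[O:6]=[CH:2][OH:9]`, formic acid, O6-C2 rises to a double bond and C2-O9 drops to a single bond: the former ester oxygen O6 is now the carbonyl oxygen, and O9 is the hydroxyl oxygen, bearing the former H7.

B3LYP-D3(BJ)/def2-SVP for energies, geometries and harmonic frequencies alike, an ideal gas at 298.15 K and 1 atm; in this class one molecule passes through the saddle point, and barriers count from the reactant at its lowest located minimum. The Gibbs free energy of activation is the electronic barrier plus the changes in zero-point energy and thermal enthalpy, plus the entropy term, which is minus the temperature times the change in entropy. In electronic energy 48.2 kcal/mol, in free energy 44.2 kcal/mol: this reaction's correction comes to -4.0 kcal/mol. 208 reactions of the class are counted: their median correction is -4.8 kcal/mol, and four of five run from -5.8 kcal/mol to -3.8 kcal/mol; here it lies inside that range. A margin of 1.0 kcal/mol around the electronic barrier less 4.8 kcal/mol took in at least four in five of these reactions: keep it for a further reaction. Here: 43.4 kcal/mol with the median correction, 44.2 kcal/mol by the calculation: 0.8 kcal/mol apart, inside the margin.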